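`c1cc([C:8]#[N+:3][S-:9])ccc1C1CC1.C[CH:4]=[CH2:6]`

A benzene ring sits on C8 and a methyl group sits on C4 in the reaction `c1cc([C:8]#[N+:3][S-:9])ccc1C1CC1.C[CH:4]=[CH2:6]>>C[C@H:4]1[S:9][N:3]=[C:8](c2ccc(C3CC3)cc2)[CH2:6]1`. As drawn, from left to right, this step is a 1,3-dipolar cycloaddition of a nitrile sulfide to an alkene. One reactant holds an open chain of three atoms, C8, N3 and S9, with C8 triply bonded to N3, a formal positive charge on N3 and a formal negative charge on S9. The benzene ring on C8 carries a cyclopropyl group at the para position. The other reactant is propene, whose double bond joins C4, which bears the methyl group and one hydrogen, to C6, a methylene end with two hydrogens. Two bonds form: C8-C6 joins the nitrile carbon to the methylene end, and S9-C4 joins the sulfur to the methyl-bearing carbon. C6-C4 drops to a single bond. C8-N3 is drawn as a triple bond in the reactant and as a double bond in the product. The formal charges on N3 and S9 are absent from the product. C8, bonded to two atoms in the reactant, is bonded to three in the product. The product holds a five-membered ring of C4, S9, N3, C8 and C6, with one sulfur, one nitrogen and three carbons. C4 carries the methyl group, one hydrogen, S9 and C6, and it is drawn as a stereocentre of one defined configuration. One level serves throughout, B3LYP-D3(BJ)/def2-SVP, and the energies are electronic; every barrier is taken from the separated molecules; a solvent model enters by single points alone, on the geometries optimised in the gas phase. In the gas phase this step's barrier is 5.3 kcal/mol; in a conductor-like polarizable continuum model of acetonitrile it is 7.7 kcal/mol; the shift with the change of medium is +2.4 kcal/mol. In the class as counted, 570 steps, this change of medium moves the barrier by +2.6 kcal/mol in the median; +1.7 kcal/mol to +4.4 kcal/mol covers eight of ten steps; this step, itself counted, lies within that span. As for a further step of this class, its barrier in the gas phase plus 2.6 kcal/mol stands for the one in the conductor-like model of acetonitrile; the margin on that is 1.8 kcal/mol, the span's greatest distance from the median; what the margin covers is the shift's spread among the counted steps, not a model's error; at 1.8 kcal/mol the margin is over half of the median's 2.6 kcal/mol: the rule says which way the barrier shifts rather than how far. For the step at hand, 5.3 kcal/mol plus 2.6 kcal/mol gives 7.9 kcal/mol; computed in the conductor-like model of acetonitrile, the barrier is 7.7 kcal/mol; the two lie 0.2 kcal/mol apart, inside the margin; the barrier in the gas phase, left as it is, lies 2.4 kcal/mol from the value computed in the conductor-like model of acetonitrile.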